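`CC(=O)O[C:6]1=[C:1](Cl)[C:2](=[O:5])[C:10](=[O:7])[O:8]1>>CC(=O)O[C:6]([C:1](Cl)=[C:2]=[O:5])=[O:8].[C-:10]#[O+:7]`

`CC(C)[C:6]1=[C:1](Cl)[C:2](=[O:5])[C:10](=[O:7])[O:8]1>>CC(C)[C:6]([C:1](Cl)=[C:2]=[O:5])=[O:8].[C-:10]#[O+:7]`

The two reactions shown share their class: either one, taken from left to right as drawn, is a loss of carbon monoxide from a furan-2,3-dione to an alpha-oxoketene.

The single change between the two structures is the group on C6: an acetoxy group in the acetoxy member, an isopropyl group in the isopropyl member. The acetoxy group is bound to C6 through an oxygen atom, the isopropyl group through a carbon atom. On the left-hand side of each reaction stands one molecule, a five-membered ring that carries a chlorine atom and two adjacent carbonyl groups. On the right-hand side stand two molecules, an open-chain alpha-oxoketene and carbon monoxide. The bond changes are the same in both members. O8-C10 breaks, and C10-C2 breaks; the ring is gone on the right-hand side, and C10 and O7 make up the carbon monoxide, in which C10-O7 is drawn as a triple bond. In the alpha-oxoketene, O8-C6 rises to a double bond. C1-C6 drops to a single bond. C2-C1 rises to a double bond, and C1, C2 and O5 make up the ketene unit. On both sides the varied group stands on C6, an atom whose bonds change. C6 is bonded to O8, one end of the broken O8-C10.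

Lower means further towards the negative; at 1.0 kcal/mol or less apart, two reaction energies are too close to call; the level B3LYP-D3(BJ)/def2-SVP and electronic energy are common to the four reaction energies; for both members the reaction energy is taken between the separate, relaxed molecules of the two sides, right-hand side less left-hand side; in the solvent model no structure is relaxed again: reactants and products stand as optimised in the gas phase.

In the gas phase, 15.3 kcal/mol is computed as the reaction energy of the acetoxy member, 25.3 kcal/mol as that of the isopropyl member: the acetoxy member is lower in reaction energy by 10.0 kcal/mol.

The reaction energies in a conductor-like polarizable continuum model of acetonitrile are 16.1 kcal/mol (the acetoxy member) and 27.6 kcal/mol (the isopropyl member); the difference comes to 11.5 kcal/mol, and the lower value belongs to the acetoxy member.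

On paper, the isopropyl member's reaction forwards and the acetoxy member's backwards add up to an exchange, whose energy is the isopropyl member's reaction energy less the acetoxy member's.

The shifts from the gas phase to the conductor-like model of acetonitrile are +0.8 kcal/mol (the acetoxy member) and +2.3 kcal/mol (the isopropyl member): the difference goes from +10.0 kcal/mol to +11.5 kcal/mol, a change of 1.5 kcal/mol.

For 341 pairs from 235 reactions of the class, a reaction energy shifts by 1.7 kcal/mol in the median, a difference by 0.4 kcal/mol (sizes only); eight in ten differences change by 1.0 kcal/mol at most; a lower member is named in the gas phase in 196 pairs; in the conductor-like model of acetonitrile that member stays lower in 185, gives way in 1, and the call is too close in 10; this pair was itself counted.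

In the case of one more pair from this class, the difference in the conductor-like model of acetonitrile can be put equal to the one in the gas phase, a rule that is off by 1.0 kcal/mol or less eight times out of ten; of the 196 ranked pairs the ranking survives in 185; one reaction energy alone shifts by 1.7 kcal/mol in the median, at least double the 0.4 kcal/mol of a difference; what is measured is the change of medium, not the error of the continuum model.

This pair's own difference changes by 1.5 kcal/mol between the two settings, outside the rule's 1.0 kcal/mol; the ranking is the same both times: the acetoxy member lies lower in the gas phase and in the conductor-like model of acetonitrile.

How often such an estimate holds was counted on some computed cases of the class; for further cases it may hold less often.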